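`C/[C:7](O)=[C:8](\N)[C:9](N)=[O:4]`

Which bonds have to be made and broken among C7-O4, C8-C7, C9-C8 and C9-O4 in `C/[C:7](O)=[C:8](\N)[C:9](N)=[O:4]>>C[C@@:7]1(O)[O:4][C:9](N)=[C:8]1N`? The class of this step gathers steps that start from one molecule, drawn from a public data set and recomputed at one level, in each of which, as here, a carbon-oxygen bond forms, a carbon-carbon single bond becomes a double bond, a carbon-carbon double bond becomes a single bond and a carbon-oxygen double bond becomes a single bond. The class takes in which changing bonds share an atom and leaves out all else in a structure; in size the members go up to 8 non-hydrogen atoms.

What does the step start from? The reactant `C/[C:7](O)=[C:8](\N)[C:9](N)=[O:4]` is an open-chain amide. C7 bears a methyl group and a hydroxyl group and is double-bonded to C8, which bears an amino group. C8 is joined by a single bond to C9, which bears a second amino group and is double-bonded to O4.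

What happens between these atoms? C7-O4 forms, the one new bond of the step. C8-C7 drops to a single bond, C9-O4 drops to a single bond and C9-C8 rises to a double bond.

How large is the ring of reacting atoms at the saddle point? There C7, C8, C9 and O4 form a ring of four atoms.

What is new in the product? The product `C[C@@:7]1(O)[O:4][C:9](N)=[C:8]1N` is a ring of four atoms in which O4 bridges C7 and C9. C7 is now a stereocentre, bearing the methyl group, the hydroxyl group, O4 and C8. C8 and C9, joined by the ring's double bond, each bear an amino group.

One level throughout, B3LYP-D3(BJ)/def2-SVP, gas phase, geometries and harmonic frequencies included; in this class one molecule passes through the saddle point; each barrier is taken from the minimum at the reactant end of the path. To the electronic barrier is added the change in zero-point energy, the energy that a molecule's vibrations keep even at absolute zero. This step has an electronic barrier of 58.9 kcal/mol; with zero-point energy it stands at 57.9 kcal/mol: a correction of -1.0 kcal/mol. Counted over 108 of the class's steps, the correction has a median of -0.9 kcal/mol; the middle four fifths reach from -1.6 kcal/mol to -0.3 kcal/mol; the step told here lies inside that range. To estimate a further step of this class, take 0.9 kcal/mol off its electronic barrier and expect to be within 0.7 kcal/mol, as for at least four in five counted steps. Applied here the rule yields 58.0 kcal/mol, the calculation 57.9 kcal/mol; that leaves 0.1 kcal/mol, which is inside the margin.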